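What becomes of the four-membered ring in `C[C:2]1(C)[O:6][CH:5]=[C:4]1c1ccco1` when it opens, and how high is the barrier?

A good question, and we can take it one structure at a time. Start at the reactant end of the path and read the molecule. It holds a four-membered ring with a furan ring attached to it. Go round the four-membered ring: O6 is bonded to C5, C5 to C4, C4 to C2, and C2 back to O6. C2 carries two methyl groups, C4 carries the furan ring, and C5 carries one hydrogen. The double bond of the ring lies between C5 and C4.

Now take the whole reaction as drawn: `C[C:2]1(C)[O:6][CH:5]=[C:4]1c1ccco1>>C[C:2](C)=[C:4](c1ccco1)[CH:5]=[O:6]`. Compare the two sides atom by atom. On the right, the four-membered ring is gone: O6 and C2 are no longer bonded. O6 now stands on C5 as the oxygen of an aldehyde group, and C2, still with its two methyl groups, is joined to C4 by a double bond. The furan ring is drawn alike on both sides. So O6-C2 breaks, O6-C5 rises to a double bond, C4-C2 rises to a double bond, and C5-C4 drops to a single bond. As drawn, from left to right, this step is a four-electron ring opening of a 2H-oxete.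

The one bond drawn as breaking is O6-C2. One convention: unless something else is named, an energy here is an electronic energy at B3LYP-D3(BJ)/def2-SVP in the gas phase, and a barrier is counted from the minimum at the reactant end of the path. Likewise, by bond order is meant the Wiberg bond order in the IAO basis.

Keep your eye on O6-C2: 4% into the stretch of the path in which the bonds change, the electronic energy at B3LYP-D3(BJ)/def2-SVP in the gas phase stands at 9.5 kcal/mol above the minimum at the reactant end of the path; O6-C2 is 1.63 Å long (bond order 0.81).

Where on the path does O6-C2 reach half of its change? O6-C2 reaches half of its change at 53% of the stretch of the path in which the bonds change.

Where does the transition state lie? The transition state comes at 58% of that stretch. Judged by how far the bond change has come at the transition state, 58% (under 40% early, over 60% late), the transition state is central; the per cent of the stretch says where it lies on the way, which is another measure. The path runs in one stage.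

How high is the barrier? The climb to that transition state comes out as a barrier of 24.1 kcal/mol in electronic energy above the minimum at the reactant end of the path at B3LYP-D3(BJ)/def2-SVP in the gas phase. Beside it stands a barrier of 27.5 kcal/mol in electronic energy above the minimum at the reactant end of the path at ωB97M-V/def2-TZVP//B3LYP-D3(BJ)/def2-SVP in the gas phase.

Now return to O6-C2: 73% into the stretch of the path in which the bonds change, the electronic energy at B3LYP-D3(BJ)/def2-SVP in the gas phase stands at 22.5 kcal/mol above the minimum at the reactant end of the path; O6-C2 is 2.21 Å long (bond order 0.25). At 73% of that stretch the path is not yet at its end: the energy there lies 42.2 kcal/mol above the minimum at the product end of the path. For the step as drawn, the calculation gives a -19.7 kcal/mol reaction energy in electronic energy between the minima at the two ends of the path at B3LYP-D3(BJ)/def2-SVP in the gas phase.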